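`C=CC[N+:2](=[CH2:1])[O-:7].COC(=O)[CH:4]=[CH2:5]>>C=CC[N:2]1[CH2:1][CH2:5][C@H:4](C(=O)OC)[O:7]1`

`C=CC[N+:2](=[CH2:1])[O-:7].C1CC1[CH:4]=[CH2:5]>>C=CC[N:2]1[CH2:1][CH2:5][C@@H:4](C2CC2)[O:7]1`

The pair shown is made of two reactions of a single class: from left to right as drawn, a 1,3-dipolar cycloaddition of a nitrone to an alkene each time.

The two structures differ in one group: the alkene of the methoxycarbonyl member carries a methoxycarbonyl group where the alkene of the cyclopropyl member carries a cyclopropyl group. On the left-hand side of each reaction stand two separate molecules. One is the same in both members: a nitrone whose N2 carries an allyl group, a double bond to the methylene carbon C1 and a single bond to O7, with a formal positive charge on N2 and a formal negative charge on O7. The other is the alkene, its double bond lying between C4 and the terminal methylene carbon C5. On the right-hand side of each reaction stands one molecule, containing a five-membered ring of N2, C1, C5, C4 and O7. In both members this side has two bonds that the left-hand side lacks, C1-C5 and O7-C4. C1-N2 drops to a single bond, C5-C4 drops to a single bond, and the formal charges on N2 and O7 are gone. The varied group stands on C4 on each side, directly on an atom whose bonds change; on the right-hand side it is a substituent outside the ring.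

Two reaction energies within 1.0 kcal/mol of each other are too close to call; otherwise the more negative one is named as the lower; the four numbers rest on the structures optimised at B3LYP-D3(BJ)/def2-SVP; a reaction energy is, for both members, the difference between the separate, relaxed molecules of the two sides, left-hand side subtracted from right-hand side; neither the kind of energy nor the medium changes: each number is an electronic reaction energy in the gas phase.

At B3LYP-D3(BJ)/def2-SVP the methoxycarbonyl member shows a reaction energy of -30.6 kcal/mol, the cyclopropyl member one of -31.9 kcal/mol; the difference comes to 1.3 kcal/mol, and the lower value belongs to the cyclopropyl member.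

Taken at ωB97M-V/def2-TZVP, the reaction energy is -33.7 kcal/mol in the methoxycarbonyl member's case and -35.7 kcal/mol in the cyclopropyl member's; the two differ by 2.0 kcal/mol, with the cyclopropyl member the lower.

The difference, the cyclopropyl member's reaction energy less the methoxycarbonyl member's, is what a formal exchange would cost or give: the cyclopropyl member's reaction forwards together with the methoxycarbonyl member's backwards.

Between B3LYP-D3(BJ)/def2-SVP and ωB97M-V/def2-TZVP the shifts in reaction energy are -3.1 kcal/mol for the methoxycarbonyl member, -3.8 kcal/mol for the cyclopropyl member; the difference was -1.3 kcal/mol and becomes -2.0 kcal/mol: a change of 0.7 kcal/mol.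

Within the class (278 counted pairs from 342 reactions), one reaction energy shifts by 3.6 kcal/mol and a pair's difference by 0.8 kcal/mol (median sizes); in eight pairs out of ten the difference changes by 1.7 kcal/mol at most; for the 191 pairs that can be ranked at B3LYP-D3(BJ)/def2-SVP, the ranking at ωB97M-V/def2-TZVP is the same in 161, reversed in 1 and too close to call in 29; that count includes this pair.

For one more pair from the class, no correction is applied: the difference at B3LYP-D3(BJ)/def2-SVP is taken over at ωB97M-V/def2-TZVP, and eight times out of ten that misses by 1.7 kcal/mol or less; of the 191 ranked pairs the ranking survives in 161; single reaction energies are shifted at least twice as much, 3.6 kcal/mol against 0.8 kcal/mol in the median; the 1.7 kcal/mol reflects how the differences scatter, not how accurate either level is.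

This pair's own difference changes by 0.7 kcal/mol between the two settings, within the rule's 1.7 kcal/mol; the cyclopropyl member stays the lower member, at B3LYP-D3(BJ)/def2-SVP and at ωB97M-V/def2-TZVP.

How often such an estimate holds was counted on some computed cases of the class; for further cases it may hold less often.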